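`O=C(Cc1cccs1)Nc1ccc2c(c1)n[c:8]([N:7]1[CH2:1][CH2:3][N:2](C(=O)c3ccccc3C(F)(F)F)[CH2:6][CH2:5]1)[nH:4]2`

The ring C1-C3-N2-C6-C5-N7 is what moves on our board, and we begin by drawing the whole molecule around it.

`O=C(Cc1cccs1)Nc1ccc2c(c1)n[c:8]([N:7]1[CH2:1][CH2:3][N:2](C(=O)c3ccccc3C(F)(F)F)[CH2:6][CH2:5]1)[nH:4]2`

We see N2 bonded to a benzoyl carbonyl, and that benzoyl ring carries a trifluoromethyl group on the carbon next to the carbonyl attachment. We see N7 bonded to C8 of a benzimidazole, whose ring also holds N4 with its hydrogen. Out on the fused benzene ring sits an amide arm ending in a thiophene. The step is a piperazine ring leaving its chair. We follow the ring atoms and leave the side arms at the edge of the board. The energies and structures were obtained with OrbMol v2, a neural network potential.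

The forecaster saw that neither ring nitrogen behaved like a simple amine: N2 was held almost flat by donation into the benzoyl carbonyl, and N7 was partly flattened by donation into the electron-poor C8. The forecaster reasoned that such nitrogens invert easily and carry little torsional strain, which left the ring free to flex somewhat more easily than cyclohexane. Against that stood the passage through a half-chair-like transition state, which eclipsed the bonds around C3-N2 or C5-C6 and cost a little overlap at both conjugated nitrogens, and the forecaster settled on a barrier only slightly below that of the carbocycle. The twist-boat end form seemed to keep both substituents roughly pseudo-equatorial and to ease the crowding of the amide oxygen or aryl group against the methylene hydrogens at C3 and C6, and likewise at C1 and C5 beside the benzimidazole. The trifluoromethyl aryl, already turned out of the amide plane, the hydrogen at N4 and the remote thiophene arm were all judged to contribute little. The end form was therefore placed a little lower than in the carbocycle.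

Now we turn to the calculation and sketch the shapes first. A chair stands at the start and a twist-boat at the end. In the chair the total pucker of the ring is 0.55 Å, at the saddle point 0.56 Å, in the twist-boat 0.74 Å. We keep our eye on N2, whose bonds go to C3, C6 and the carbonyl carbon. In the chair the sum of the three bond angles at N2 is about 360°, at the transition state 360°, in the twist-boat about 360°. We then look at the junction between the ring and the benzimidazole. At the transition state the twist about C8-N7 (zero when flat) comes to about 15°. The potential imitates ωB97M-V/def2-TZVPD. We now write the energies beside those shapes. Barriers start from the starting form, as gas-phase electronic energy. The board gets a barrier of 5.7 kcal/mol. The path was traced from one starting conformer. The guess of 10.0 kcal/mol for the barrier was 4.3 kcal/mol too high. The step ends 1.1 kcal/mol above its start. The forecast of 4.5 kcal/mol for the end minus the start proved 3.4 kcal/mol too high. We add 4.6 kcal/mol for the reverse step to the board. The step ends short of the opposite chair, which was not calculated.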